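This case concerns two additions to one alkyne, `C[C:6]#[C:1]C(F)(F)F`, whose triple-bond carbons C1 and C6 carry the trifluoromethyl group and a methyl group respectively. The vinyl member is drawn as `C=C/[CH:3]=[N+:4](/C)[CH2-:7].C[C:6]#[C:1]C(F)(F)F>>C=C[C@H:3]1[N:4](C)[CH2:7][C:6](C)=[C:1]1C(F)(F)F`, and the methyl member as `C/[N+:4]([CH2-:7])=[CH:3]/C.C[C:6]#[C:1]C(F)(F)F>>C[N:4]1[CH2:7][C:6](C)=[C:1](C(F)(F)F)[C@@H:3]1C`. In each ylide, `C=C/[CH:3]=[N+:4](\[CH2-:7])C` and `[CH2-:7]/[N+:4](C)=[CH:3]\C`, the positively charged nitrogen N4 bears a methyl group and stands between two carbons: C7, a methylene end with the formal negative charge, and C3, joined to N4 by a double bond and bearing one hydrogen and the group that varies. Two bonds form, C3-C1 and C7-C6. C3 and C7 are both joined to N4, so a ring of five atoms closes, holding N4, C3, C1, C6 and C7. Read from the drawings, C3-N4 drops to a single bond, and C1-C6 drops from a triple to a double bond. The one change, vinyl against methyl, therefore sits on C3, an atom that gains a bond.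

The forecaster reasoned that the vinyl group would conjugate with the ylide and spread its negative charge onto the outer double bond. It reasoned that this conjugation would stabilize the free ylide. The forecaster expected C3 to turn toward a saturated center at the transition state, so that this stabilization would be largely lost there. It reasoned that the loss would appear as a penalty in the barrier. The forecaster concluded that the methyl member should have the lower barrier, and that the vinyl member should stand above it by roughly the cost of unhooking C3 from the conjugation.

The setting, unless another is named: electronic energy, ωB97M-V/def2-TZVP//B3LYP-D3(BJ)/def2-SVP, the gas phase, with a barrier measured from the separated molecules. On the direction, the blind forecast that the methyl member would have the lower barrier holds: the barrier in electronic energy above the separated molecules at ωB97M-V/def2-TZVP//B3LYP-D3(BJ)/def2-SVP in the gas phase for the vinyl member, -1.5 kcal/mol, is higher than that for the methyl member, -3.4 kcal/mol. The blind forecast of 2.0 kcal/mol for the gap by which the methyl member would lie below the other, both barriers taken in electronic energy above the separated molecules at ωB97M-V/def2-TZVP//B3LYP-D3(BJ)/def2-SVP in the gas phase, came out 0.1 kcal/mol too large, which counts as a hit. Read across the pair, the barrier in electronic energy above the separated molecules at ωB97M-V/def2-TZVP//B3LYP-D3(BJ)/def2-SVP in the gas phase of the methyl member lies 1.9 kcal/mol below that of the vinyl member.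

By bond order is meant the Wiberg bond order in the IAO basis, at B3LYP-D3(BJ)/def2-SVP. Attention now turns to the transition states, where the reacting atoms form a ring of five atoms in both members. The group stands on C3. The bond to ask about now is C3-C1. C3-C1 at the transition state of the methyl member, 2.54 Å, is shorter than that bond at the transition state of the vinyl member, 2.60 Å. C7-C6 is the other new bond, at the methylene end. C7-C6 at the transition state of the vinyl member, 2.45 Å, is shorter than that bond at the transition state of the methyl member, 2.58 Å. Inside each structure the two distances can be set against each other: C3-C1 at the transition state of the vinyl member, 2.60 Å, is longer than C7-C6, 2.45 Å, while C3-C1 at the transition state of the methyl member, 2.54 Å, is shorter than C7-C6, 2.58 Å. In terms of bond order, the two members are about the same in the share of its change in bond order that C3-C1 has made and the share of its change in bond order that C7-C6 has made, all at the transition state. The calculation adds that at the transition state of the methyl member, C7-C6 and C3-C1 are about equally far along. As to position on the path, the transition state is early in both members.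

The step ends in `C=C[C@@H]1C(C(F)(F)F)=C(C)CN1C` for the vinyl member and `CC1=C(C(F)(F)F)[C@H](C)N(C)C1` for the methyl member. Setting these end points side by side, the reaction energy in electronic energy between the separate, relaxed molecules of the two sides at ωB97M-V/def2-TZVP//B3LYP-D3(BJ)/def2-SVP in the gas phase for the vinyl member, -86.1 kcal/mol, is higher than that for the methyl member, -89.5 kcal/mol.

Does the C7-C6 distance at the transition state go along with the barrier here?

In this pair the lower barrier in electronic energy above the separated molecules at ωB97M-V/def2-TZVP//B3LYP-D3(BJ)/def2-SVP in the gas phase goes with the longer C7-C6 distance at the transition state.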